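The question: how high is the barrier of this step, how long are the two forming bonds at the transition state, and how far along is that transition state?

The forecaster could see the structures and the bonds that change, and it could see no number of the calculation. The step as drawn is `C(C[CH:8]=[CH2:2])C/[CH:1]=[CH:7]/[CH:5]=[CH:9]/C1CC1>>C1C[C@@H:8]2[CH2:2][C@@H:9](C3CC3)[CH:5]=[CH:7][C@H:1]2C1`. As drawn, from left to right, this step is an intramolecular Diels-Alder reaction. A chain of three methylene groups ties C1 to C8. The diene runs through C1, C7, C5 and C9, a cyclopropyl group stands on C9, and C8 and C2 make up the terminal vinyl group. Two bonds form, C1-C8 and C9-C2. C7-C5 rises to a double bond, while C1-C7, C5-C9 and C8-C2 each drop to a single bond. The product, `C1=C[C@H]2CCC[C@@H]2C[C@H]1C1CC1`, has a five-membered ring fused to a six-membered ring. The transition state in question is the trans one, and at that saddle point the ring fusion is trans.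

The forecaster reasoned that neither partner carried a strong activating group. It expected the cyclopropyl group to act as a mild donor and to change the intrinsic barrier only slightly. It expected that same group to push the C9 end of the reaction later. The forecaster argued that the tether would keep C1 and C8 close. From these two effects it expected C1-C8 to be the shorter of the two forming bonds at the transition state. The forecaster assumed that a trans ring fusion would make the chain stretch, and that this would add a small cost to an ordinary all-carbon barrier. The forecaster reasoned that the lost flexibility of the chain and the thermal corrections should enter the free-energy barrier as well. The forecaster pictured a central transition state for a strongly exergonic step.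

The height of the barrier comes next. Unless something else is named, barriers are counted from the minimum at the reactant end of the path and given in free energy (low modes after Grimme, 1 M), in the gas phase, at ωB97M-V/def2-TZVP//B3LYP-D3(BJ)/def2-SVP. On that convention the calculation gives a barrier that comes to 27.8 kcal/mol in free energy (low modes after Grimme, 1 M) above the minimum at the reactant end of the path at ωB97M-V/def2-TZVP//B3LYP-D3(BJ)/def2-SVP in the gas phase. The blind forecast of 30.0 kcal/mol for the barrier in free energy (low modes after Grimme, 1 M) above the minimum at the reactant end of the path at ωB97M-V/def2-TZVP//B3LYP-D3(BJ)/def2-SVP in the gas phase came out 2.2 kcal/mol too high. The step as a whole carries a reaction energy of -30.5 kcal/mol in free energy (low modes after Grimme, 1 M) between the minima at the two ends of the path at ωB97M-V/def2-TZVP//B3LYP-D3(BJ)/def2-SVP in the gas phase.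

Now the geometry of the saddle point. The optimised structure has C1-C8 at 2.17 Å at the transition state. The forecast of 2.15 Å for C1-C8 came out 0.02 Å too short, which counts as a hit. The other new bond shows C9-C2 at 2.27 Å. The forecast of 2.35 Å for C9-C2 came out 0.08 Å too long, which counts as a hit. For comparison, the path ends with C1-C8 at 1.53 Å at the product end of the path and C9-C2 at 1.55 Å.

The last part of the answer concerns the electrons in these bonds. Bond orders are Wiberg bond orders in the IAO basis and charges are IAO charges, at B3LYP-D3(BJ)/def2-SVP. The new bonds stand with C1-C8 with a bond order of 0.38 at the transition state and C9-C2 with a bond order of 0.37. Within the diene, the computed structure has C7-C5 with a bond order of 1.41, C1-C7 with a bond order of 1.45 and C5-C9 with a bond order of 1.45. The vinyl group has C8-C2 with a bond order of 1.50. Along the path the bonds change in one stage. C1-C8 and C9-C2 are about equally far along at the transition state, with a synchronicity of 0.99 at the transition state. The two forming bonds have made 38% of their change in bond order on average at the transition state. As to the position of the transition state on the path, the blind forecast that the transition state would be central does not hold: the saddle point is early.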